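We begin where the forecaster began, with two structures on the board and one question: what does a first look pick out? Here they are, `COC(=O)C[C:9](=[O:1])[CH2:4][SiH3:7]>>COC(=O)C[C:9]([O:1][SiH3:7])=[CH2:4]`. As drawn, from left to right, this step is a 1,3-shift of a silyl group from carbon to oxygen.

Let us read the drawing slowly. Si7 carries three hydrogens and sits on C4. C4 is joined to the carbonyl carbon C9, and C9 holds O1. On the other side of C9 stands a methylene bearing the ester group. Reading across the arrow, Si7-O1 forms and Si7-C4 breaks, while C9-O1 drops to a single bond and C4-C9 rises to a double bond.

The forecaster pictured a single transition state, with Si7 bridging C4 and O1 in a ring closed through C9. Silicon would sit in a roughly trigonal-bipyramidal arrangement, with one apex toward the departing C4 and the other toward the incoming O1. The forecaster judged that the angle at silicon would be badly compressed. It reasoned that the carbon-oxygen bond would have to lengthen along the way. The forecaster argued that a silicon bearing only hydrogens would be as mobile as such a group can be. From these points it inferred a figure for the barrier. The forecaster expected the new silicon-oxygen bond to be largely formed at the transition state, and it expected the old silicon-carbon bond to be only partly stretched. It concluded that each bond would have a length to match, and that this balance would place the transition state centrally.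

Now we turn to the calculation, and we fix our terms before any energy goes on the board. The setting, unless another is named: enthalpy, B3LYP-D3(BJ)/def2-TZVP//B3LYP-D3(BJ)/def2-SVP, the gas phase, with a barrier measured from the reactant at its lowest located minimum. For the step as a whole the calculation gives a -6.3 kcal/mol reaction energy at B3LYP-D3(BJ)/def2-TZVP//B3LYP-D3(BJ)/def2-SVP in the gas phase, in enthalpy, between the reactant and the product, each at its lowest located minimum. Between those two ends the path passes over a barrier of 31.3 kcal/mol at B3LYP-D3(BJ)/def2-TZVP//B3LYP-D3(BJ)/def2-SVP in the gas phase, in enthalpy, above the reactant at its lowest located minimum. The blind forecast of 27.0 kcal/mol for the barrier in enthalpy above the reactant at its lowest located minimum at B3LYP-D3(BJ)/def2-TZVP//B3LYP-D3(BJ)/def2-SVP in the gas phase lies 4.3 kcal/mol under the calculated value.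

Let us stay at the saddle point for a while. It carries a single imaginary frequency of 504i cm-1. Two stretches on silicon make up that motion. Si7-O1 makes up 34% of the stretching of the two forming and breaking bonds in the imaginary mode, and Si7-C4 makes up 66% of the stretching of the two forming and breaking bonds in the imaginary mode.

Next we want the lengths, one bond at a time. On the oxygen side we start from the finished bond, Si7-O1 measuring 1.68 Å at the product end of the path, and come back to Si7-O1 measuring 1.94 Å at the transition state. The forecast of 1.98 Å for Si7-O1 is 0.04 Å longer than the calculated value and counts as a hit. On the carbon side we have Si7-C4 measuring 1.91 Å at the reactant end of the path, and then Si7-C4 measuring 2.26 Å at the transition state. The forecast of 2.15 Å for Si7-C4 is 0.11 Å shorter than the calculated value and counts as a hit.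

Lengths are one ruler, and we have two others on the board. Bond orders are Wiberg bond orders in the IAO basis and charges are IAO charges, at B3LYP-D3(BJ)/def2-SVP. Take silicon, going from 0.65 e on Si7 at the reactant end of the path to 0.76 e on Si7 at the transition state. Oxygen goes from -0.40 e on O1 at the reactant end of the path to -0.49 e on O1 at the transition state. The carbon goes from -0.57 e on C4 at the reactant end of the path to -0.53 e on C4 at the transition state.

The two bonds on silicon show Si7-O1 with a bond order of 0.44 and Si7-C4 with a bond order of 0.41. The carbon frame shows C4-C9 with a bond order of 1.37 and C9-O1 with a bond order of 1.39. As for how far the two bonds on silicon have come, Si7-O1 stands at 55% of its change in bond order, and Si7-C4 stands at 54% of its change in bond order. On average the two forming and breaking bonds stand at 55% of their change in bond order. Along the path the bonds change in one stage. As to the look of the saddle point as a whole, the blind forecast that the transition state would be central holds: the transition state is central.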